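In the ketone `[O:7]=[C:5](c1ccc(F)cc1)C1CC1` the carbonyl carbon C5 carries a cyclopropyl group and a fluorophenyl ring, and O7 is its carbonyl oxygen. The ring bears its fluorine para to C5. In methanol `[CH3:8][OH:1]` the carbon C8 carries H8 and the oxygen O1 carries H1. The step as drawn is `[CH3:8][OH:1].Fc1ccc([C:5](C2CC2)=[O:7])cc1>>[CH2:8]=[O:1].Fc1ccc([C@H:5](C2CC2)[OH:7])cc1`. As drawn, from left to right, this step is an uncatalysed transfer of two hydrogens from an alcohol to a carbonyl group. H8 moves from C8 to C5 and H1 moves from O1 to O7: H8-C5 and H1-O7 form, and H8-C8 and O1-H1 break. C8-O1 rises to a double bond and C5-O7 drops to a single bond. The products are formaldehyde `C=O` and the alcohol `O[C@H](c1ccc(F)cc1)C1CC1`.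

The forecaster reasoned that the step should be uphill from the complex of the two partners, because the ring and the cyclopropyl group should stabilize the carbonyl group of the ketone and formaldehyde would have neither. A transition state on such a path was expected to lie late. The forecaster argued that the barrier would reflect a carbonyl group with no metal or acid to polarize it. The forecaster expected O1-H1 to change before H1-O7, because charge building up on O1 should push H8 off C8. The path should run in one stage, with no intermediate.

Energies are given in electronic energy at B3LYP-D3(BJ)/def2-SVP in the gas phase, unless something else is named, and a barrier is counted from the complex of the two partners. By bond order is meant the Wiberg bond order in the IAO basis. H8 and H1 are the atoms to look at, and at 24% of the stretch of the path in which the bonds change the electronic energy at B3LYP-D3(BJ)/def2-SVP in the gas phase is 19.9 kcal/mol above the complex of the two partners, with H8-C5 at 1.72 Å (bond order 0.10), H1-O7 at 1.46 Å (0.17), H8-C8 at 1.11 Å (0.85), O1-H1 at 0.99 Å (0.70). Where does the transition state lie? The transition state lies at 46% of the stretch of the path in which the bonds change. The blind forecast that the transition state would be late does not hold: judged by how far the bond changes have come, the transition state is central. How high does the transition state stand? The calculation finds a 37.4 kcal/mol barrier in electronic energy above the complex of the two partners at B3LYP-D3(BJ)/def2-SVP in the gas phase. Beside it stands a 41.6 kcal/mol barrier in electronic energy above the complex of the two partners at ωB97M-V/def2-TZVP//B3LYP-D3(BJ)/def2-SVP in the gas phase. The blind forecast of 41.0 kcal/mol for the barrier in electronic energy above the complex of the two partners at B3LYP-D3(BJ)/def2-SVP in the gas phase was 3.6 kcal/mol too high.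

Do the bonds change together or one after the other? Along the path H1-O7 and H8-C5 change together. At H1, O1-H1 is half changed at 42% of the stretch of the path in which the bonds change, and H1-O7 is half changed at 42% of that stretch. The blind forecast that O1-H1 would change before H1-O7 along the path stays open: the calculation does not settle it. Then O1-H1 and H8-C8 are the bonds to look at, and at 96% of the stretch of the path in which the bonds change the electronic energy at B3LYP-D3(BJ)/def2-SVP in the gas phase is 26.4 kcal/mol above the complex of the two partners, with H8-C5 at 1.12 Å (bond order 0.84), H1-O7 at 0.98 Å (0.78), H8-C8 at 1.83 Å (0.08), O1-H1 at 1.73 Å (0.09). The point at 96% of that stretch is not the path's end: its energy stands 9.3 kcal/mol above the minimum at the product end of the path. The step has a reaction energy of 17.1 kcal/mol in electronic energy between the minima at the two ends of the path at B3LYP-D3(BJ)/def2-SVP in the gas phase. The blind forecast that the path would run in one stage holds: the path has a single stage.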